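Which bonds have to be made and broken in `C/[CH:9]=[N+:2](/C)[O-:3].CN(C)C(=O)[C:8]#[N:7]>>CN(C)C(=O)[C:8]1=[N:7][C@H:9](C)[N:2](C)[O:3]1`, what does each reacting atom carry, and how is the barrier of this step to be stated, for this reaction and for a further reaction of its class?

As drawn, from left to right, this step is a 1,3-dipolar cycloaddition of a nitrone to a nitrile.

Two bonds have to be made: C9-N7 and O3-C8. Nothing breaks outright. C9-N2 drops to a single bond, and N7-C8 drops to a double bond. N2-O3 is drawn as a single bond on both sides of the arrow.

The nitrone supplies three of the reacting atoms, the chain C9, N2 and O3. C9 bears a methyl group and one hydrogen and is joined to N2 by the double bond. N2 bears a second methyl group and the formal positive charge. O3 is a terminal oxygen with the formal negative charge.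

The nitrile supplies the other two reacting atoms, C8 and N7, the carbon and the nitrogen of its cyano group. N7 is terminal and bears no substituent. C8 bears the carbonyl carbon of a dimethylamide group, and neither that carbonyl group nor the two methyl groups on the amide nitrogen have a bond that changes as drawn.

The carbon end of the nitrone is joined to the nitrogen of the cyano group, and the oxygen end of the nitrone to the carbon of the cyano group. At the saddle point the reacting atoms form a ring of five atoms.

The product holds a new five-membered ring of O3, N2, C9, N7 and C8, and it carries no formal charges. C9 is now a saturated ring carbon with a defined configuration as drawn, and C8 is a ring carbon that keeps the dimethylamide group.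

In this class two molecules meet at the saddle point; level, geometries and harmonic frequencies: B3LYP-D3(BJ)/def2-SVP; ideal gases, 298.15 K, 1 atm each; barriers count from the separated molecules.

Added here are the changes in zero-point energy and thermal enthalpy and the entropy term, which is minus the temperature times the change in entropy.

This reaction's barrier: 7.0 kcal/mol in electronic energy, 21.8 kcal/mol in free energy; the correction is +14.8 kcal/mol.

Two molecules become one unit at the saddle point, so free motion turns into vibration: the entropy term alone comes to +13.9 kcal/mol.

Four in five of 49 counted reactions of the class show a correction from +13.5 kcal/mol to +14.8 kcal/mol, median +14.1 kcal/mol; here it lies at the upper end of that range.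

What to try on a further reaction of the class: add 14.1 kcal/mol, allow a margin of 0.7 kcal/mol; at least four cases in five stayed inside that.

Here: 21.1 kcal/mol by the sum, 21.8 kcal/mol by the calculation: 0.7 kcal/mol apart, inside the margin.

How often such an estimate holds was counted on some computed cases of the class; for further cases it may hold less often.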